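Question: how high is the barrier when `[CH:4]#[N+:8][CH2-:1]` adds to `C[C:9]#[C:2]C(F)(F)F` to give `CC1=C(C(F)(F)F)C=NC1`, and on which conventions does the quoted number depend?

Read the structures as drawn. In the three-atom partner, N8 carries a formal positive charge and sits between C4, which bears one hydrogen, and the methylene carbon C1, which carries the formal negative charge. In the alkyne, C9 bears a methyl group and C2 bears the trifluoromethyl group. C4-C2 forms and C1-C9 forms, so a five-membered ring closes.

The forecaster reasoned that the carbon with the negative charge has a high-lying occupied orbital and would react fastest with an electron-poor multiple bond. It reasoned that the trifluoromethyl group should lower the empty orbital of the alkyne. The forecaster thought that bending both partners would cost little because the complex has already oriented them, so a low barrier was expected. For the reaction energy, the forecaster argued that two strong carbon-carbon bonds would replace weak pi bonding, and it expected a strongly negative value.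

One convention has to be fixed at this point: unless something else is named, an energy here is an electronic energy at ωB97M-V/def2-TZVP on geometries from B3LYP-D3(BJ)/def2-SVP in the gas phase, and a barrier is counted from the complex of the two partners. For this saddle point the calculation gives a barrier of 10.3 kcal/mol in electronic energy above the complex of the two partners at ωB97M-V/def2-TZVP//B3LYP-D3(BJ)/def2-SVP in the gas phase. On the height of the climb, the blind forecast of 6.0 kcal/mol for the barrier in electronic energy above the complex of the two partners at ωB97M-V/def2-TZVP//B3LYP-D3(BJ)/def2-SVP in the gas phase lies 4.3 kcal/mol under the calculated value. The blind forecast of -68.0 kcal/mol for the reaction energy in electronic energy between the minima at the two ends of the path at ωB97M-V/def2-TZVP//B3LYP-D3(BJ)/def2-SVP in the gas phase lies 26.0 kcal/mol over the calculated value.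

Now the kind of energy. With the vibrational ground level included, going from electronic energy to electronic energy with zero-point energy at B3LYP-D3(BJ)/def2-SVP in the gas phase moves the barrier, counted from the complex of the two partners, by 0.3 kcal/mol, which counts as about the same. One step on, going from electronic energy to enthalpy at B3LYP-D3(BJ)/def2-SVP in the gas phase moves the barrier, counted from the complex of the two partners, by 0.7 kcal/mol, which counts as about the same. The harmonic treatment at the molar standard state yields a barrier of 13.7 kcal/mol in free energy (harmonic, 1 M) above the complex of the two partners at ωB97M-V/def2-TZVP//B3LYP-D3(BJ)/def2-SVP in the gas phase. In the treatment of low modes after Grimme, the entropy of each vibration lies between that of a harmonic oscillator and that of a free rotor, closer to the rotor the softer the vibration, while zero-point energy and enthalpy stay harmonic. Handled in that way, the same saddle point has a barrier of 12.3 kcal/mol in free energy (low modes after Grimme, 1 M) above the complex of the two partners at ωB97M-V/def2-TZVP//B3LYP-D3(BJ)/def2-SVP in the gas phase.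

Next the level of theory: the barrier in electronic energy above the complex of the two partners in the gas phase, always with the saddle point and the minima on both sides as optimised at B3LYP-D3(BJ)/def2-SVP, comes to 9.8 kcal/mol at B3LYP-D3(BJ)/def2-SVP, 9.3 kcal/mol at B3LYP-D3(BJ)/6-31G(d), 9.6 kcal/mol at M06-2X/def2-TZVP and 10.3 kcal/mol at ωB97M-V/def2-TZVP. Finally the medium. For toluene, going from the gas phase to the SMD (solvation model based on density) continuum model of toluene at B3LYP-D3(BJ)/def2-SVP, in electronic energy, moves the barrier, counted from the complex of the two partners, by 0.8 kcal/mol, which counts as about the same. For acetonitrile, going from the gas phase to the SMD (solvation model based on density) continuum model of acetonitrile at B3LYP-D3(BJ)/def2-SVP, in electronic energy, lowers the barrier, counted from the complex of the two partners, by 1.5 kcal/mol.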